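`[Ru:1]<-1([Cl:2])(=[CH:3]C)(<-[C]2N(c3c(cccc3C)C)C=CN2c2c(C)cccc2C)([Cl:4])<-[CH:5](=[CH2:6]1)CCn1ncc2c(SCc3ccccc3)ncnc12`

The tail stays the same on both sides of this step: from C5 a chain runs out to a pyrazole nitrogen of a pyrazolopyrimidine, and the pyrimidine half of that ring system carries a benzylsulfanyl group. That whole end of the molecule simply rides along. Here is the step, with the start on the left and the end on the right.

`[Ru:1]<-1([Cl:2])(=[CH:3]C)(<-[C]2N(c3c(cccc3C)C)C=CN2c2c(C)cccc2C)([Cl:4])<-[CH:5](=[CH2:6]1)CCn1ncc2c(SCc3ccccc3)ncnc12>>[Ru:1]1(<-[C]2N(c3c(C)cccc3C)C=CN2c2c(cccc2C)C)([Cl:4])([C@@H:5]([CH2:6][C@H:3]1C)CCn1ncc2c(ncnc21)SCc1ccccc1)[Cl:2]`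

What happens here is the closure of a four-membered ring from a ruthenium carbene and a bound alkene. In the starting complex Ru1 carries a dixylyl imidazolylidene carbene and two chloride ligands. C3 is the carbene carbon on the metal, and it bears a methyl group; C5 and C6 are the alkene carbons, with the chain on C5 and C6 as the terminal carbon. As drawn, C3-C6 forms; the side-on hold of the alkene gives way to a bond from C5 to Ru1. The new ring holds Ru1, C3, C6 and C5, and the end drawing fixes the configuration at C3 and at C5. The geometries and energies were obtained with a neural network potential named OrbMol v2; OrbMol v2 aims to copy ωB97M-V/def2-TZVPD, and a small network trained at this level on similar steps corrected geometries and energies alike. The complex was taken as a singlet throughout.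

The drawing leaves several things open, and each one is worth asking before we look at the energies. How far has the new bond come at the transition state? C3-C6 runs from 2.17 Å in the transition state to 1.60 Å in the second minimum. What happens to the old alkene bond on the way? At the saddle point C5-C6 comes to 1.40 Å; it is 1.36 Å in the first minimum and 1.57 Å in the second minimum. How soon does C5 settle onto the metal? Ru1-C5 is 2.15 Å in the transition state and 1.96 Å in the second minimum. Does the metal keep any contact with C6 after the ring is made? Though it is not drawn, at the end C6 is in contact with Ru1. At the saddle point Ru1-C6 is 2.28 Å, in the second minimum 2.19 Å. Does the carbene bond Ru1-C3 feel the change? Ru1-C3 is 1.81 Å in the first minimum, 1.84 Å at the saddle and 1.94 Å in the second minimum. Two angles then give the shape around the metal. What does the angle at the metal between C3 and C5 do as the ring forms? In the first minimum the angle C3-Ru1-C5 is 108°, at the saddle point 98°, in the second minimum 89°. And do the chlorides keep their line? The angle Cl4-Ru1-Cl2 goes from 175° through 178° at the transition state to 180°.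

That leaves the energies. The scale is gas-phase electronic energy, from the first minimum. The forward step costs a climb of 1.0 kcal/mol to the saddle point. A single initial conformer lies behind the barrier. Counted from the start, the final form is 4.6 kcal/mol lower. The second minimum faces a return barrier of 5.6 kcal/mol. In one direction, forward or back, the barrier lies near the method's error. Zero-point energy is left out of the electronic energies. The other steps of the cycle were not computed.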